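Notes to self on the ring closure of `N[CH:9]=[CH2:7]` with `[NH2+]=[C-:8][N:6]=[C:1]=O` to give `N[C:8]1=[N:6][C:1](=O)[CH2:7][CH:9]1N`. Start with what sits where. In the alkene partner, C9 carries an amino group and C7 is a plain methylene end. In the other partner, C8 is drawn with a negative formal charge and is doubly bonded to a positively charged nitrogen bearing two hydrogens; C8 is also linked to N6, and N6 leads on to C1, which bears the carbonyl oxygen. So the chain C8, N6, C1 offers two carbon ends to the two alkene carbons.

Two bonds form: C9-C8 forms and C7-C1 forms. As drawn, C9-C7 drops to a single bond, C1-N6 drops to a single bond, the bond from C8 to the nitrogen bearing two hydrogens drops to a single bond, and C8-N6 rises to a double bond. At the saddle point the reacting atoms make a ring of five atoms. In the product the amino group on C9 ends up next to the amino-bearing C8.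

The saddle point and the minima on both sides were optimised at B3LYP-D3(BJ)/def2-SVP; the other levels are single points on those structures. Questions to keep open: how high is the barrier at the geometry's own level, and what do the other two levels make of it? What is the share of the dispersion term?

Convention for everything below: unless something else is named, an energy here is an electronic energy at B3LYP-D3(BJ)/def2-SVP in the gas phase, and a barrier is counted from the separated molecules. For the climb from the two partners to the saddle point, the barrier in electronic energy above the separated molecules in the gas phase, always with the saddle point and the minima on both sides as optimised at B3LYP-D3(BJ)/def2-SVP, comes to 0.2 kcal/mol at B3LYP-D3(BJ)/def2-SVP, 5.3 kcal/mol at B3LYP/def2-SVP and 5.8 kcal/mol at ωB97M-V/def2-TZVP.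

On the dispersion term by itself, at B3LYP-D3(BJ)/def2-SVP, in electronic energy, the D3(BJ) dispersion term lowers the barrier, counted from the separated molecules, by 5.1 kcal/mol.

Then the shift against the geometry's own level: in electronic energy in the gas phase, the change from B3LYP-D3(BJ)/def2-SVP to ωB97M-V/def2-TZVP//B3LYP-D3(BJ)/def2-SVP raises the barrier, counted from the separated molecules, by 5.6 kcal/mol.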